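What can be trusted before any number? First the drawing: `C/[CH:5]=[CH:7]/[CH2:2][O:8]/[CH:3]=[CH:4]/c1cccc(Cl)c1>>C[C@H:5]([CH:7]=[CH2:2])[C@H:4](c1cccc(Cl)c1)[CH:3]=[O:8]`. C5 carries a methyl group and is double-bonded to C7, and C7 is joined to C2. C4 carries a meta-chlorophenyl group and is double-bonded to C3. O8 links C3 to C2. On the structures, C4-C5 forms and O8-C2 breaks, C3-O8 rises to a double bond, C2-C7 rises to a double bond, C4-C3 drops to a single bond, and C7-C5 drops to a single bond. The step drawn here, read from left to right, is a Claisen-type [3,3]-sigmatropic rearrangement of an allyl vinyl or allyl aryl ether, sulfide or amine. In the calculation the reacting atoms form a ring of six atoms at the saddle point, a chair.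

How high should the climb be? The forecaster reasoned that the aryl group on C4 should stabilise the partial charge and radical-like character developing there. It expected this to lower the barrier. The forecaster judged the chlorine too remote to matter much. And how far down should the step lead? The forecaster argued that gaining a carbon-oxygen double bond should pay strongly. It expected the lost aryl conjugation and the less substituted alkene to trim that gain.

Before a barrier can be tested, its terms have to be fixed: unless something else is named, an energy here is an electronic energy at ωB97M-V/def2-TZVP on geometries from B3LYP-D3(BJ)/def2-SVP in the gas phase and a barrier is counted from the reactant at its lowest located minimum. On those terms the step has a barrier of 30.4 kcal/mol at ωB97M-V/def2-TZVP//B3LYP-D3(BJ)/def2-SVP in the gas phase, in electronic energy, above the reactant at its lowest located minimum. The blind forecast of 27.0 kcal/mol for the barrier in electronic energy above the reactant at its lowest located minimum at ωB97M-V/def2-TZVP//B3LYP-D3(BJ)/def2-SVP in the gas phase came out 3.4 kcal/mol too low.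

Is that bare figure the one to keep? Vibrations are the first thing to ask about. With zero-point energy the climb is a barrier of 28.8 kcal/mol at ωB97M-V/def2-TZVP//B3LYP-D3(BJ)/def2-SVP in the gas phase, in electronic energy with zero-point energy, above the reactant at its lowest located minimum. Enthalpy brings a barrier of 28.4 kcal/mol at ωB97M-V/def2-TZVP//B3LYP-D3(BJ)/def2-SVP in the gas phase, in enthalpy, above the reactant at its lowest located minimum. The harmonic free energy brings a barrier of 30.3 kcal/mol at ωB97M-V/def2-TZVP//B3LYP-D3(BJ)/def2-SVP in the gas phase, in free energy (harmonic, 1 atm), above the reactant at its lowest located minimum.

What about soft vibrations? The treatment of low modes after Grimme gives each vibration an entropy between that of a harmonic oscillator and that of a free rotor, closer to the rotor the softer the vibration, while zero-point energy and enthalpy stay harmonic. That treatment brings a barrier of 29.8 kcal/mol at ωB97M-V/def2-TZVP//B3LYP-D3(BJ)/def2-SVP in the gas phase, in free energy (low modes after Grimme, 1 atm), above the reactant at its lowest located minimum. A change of standard state gives a barrier of 30.3 kcal/mol at ωB97M-V/def2-TZVP//B3LYP-D3(BJ)/def2-SVP in the gas phase, in free energy (harmonic, 1 M), above the reactant at its lowest located minimum and a barrier of 29.8 kcal/mol at ωB97M-V/def2-TZVP//B3LYP-D3(BJ)/def2-SVP in the gas phase, in free energy (low modes after Grimme, 1 M), above the reactant at its lowest located minimum.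

From where is the count made? The path begins in a minimum of its own, and from there the step has a barrier of 29.5 kcal/mol at ωB97M-V/def2-TZVP//B3LYP-D3(BJ)/def2-SVP in the gas phase, in electronic energy, above the minimum at the reactant end of the path.

Where does the step lead? The geometry level gives a -10.1 kcal/mol reaction energy at B3LYP-D3(BJ)/def2-SVP in the gas phase, in electronic energy, between the minima at the two ends of the path. The path has a -13.8 kcal/mol reaction energy at ωB97M-V/def2-TZVP//B3LYP-D3(BJ)/def2-SVP in the gas phase, in electronic energy, between the minima at the two ends of the path. The step has a -13.5 kcal/mol reaction energy at ωB97M-V/def2-TZVP//B3LYP-D3(BJ)/def2-SVP in the gas phase, in electronic energy, between the reactant and the product, each at its lowest located minimum. The blind forecast of -17.0 kcal/mol for the reaction energy in electronic energy between the reactant and the product, each at its lowest located minimum at ωB97M-V/def2-TZVP//B3LYP-D3(BJ)/def2-SVP in the gas phase came out 3.5 kcal/mol too low.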